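`O=[C:9]=[C:5](Cl)Cl.Cl[C:2]#[CH:6]`

C5 of `O=[C:9]=[C:5](Cl)Cl` carries two chlorine atoms and is double-bonded to C9, the carbon that also bears the oxygen. In `Cl[C:2]#[CH:6]`, a triple bond joins C2, which carries one chlorine, to C6, which carries one hydrogen.

The step as drawn is `O=[C:9]=[C:5](Cl)Cl.Cl[C:2]#[CH:6]>>O=[C:9]1[C:5](Cl)(Cl)[CH:6]=[C:2]1Cl`.

The step drawn here, read from left to right, is a [2+2] cycloaddition of a ketene with an alkyne to a cyclobutenone.

What stands on the product side? It is one molecule, `O=[C:9]1[C:5](Cl)(Cl)[CH:6]=[C:2]1Cl`, with a four-membered ring running through C9, C5, C6 and C2 and a carbonyl group at C9.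

Which bonds are new? Two bonds form: C5-C6 joins the dichlorinated carbon to the carbon with the hydrogen, and C9-C2 joins the carbonyl carbon to the carbon with the chlorine.

Which bonds are gone? No pair of bonded atoms comes apart: C5-C9 drops to a single bond, and C2-C6 passes from a triple to a double bond.

One set of geometries, optimised at B3LYP-D3(BJ)/def2-SVP, serves both levels; each reaction energy is taken between the separate, relaxed molecules of the two sides; electronic energies in the gas phase are used throughout.

For this step the calculation gives a reaction energy of -56.6 kcal/mol at B3LYP/def2-SVP and of -61.9 kcal/mol at B3LYP-D3(BJ)/def2-SVP; that is a shift of -5.3 kcal/mol.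

Within the class, over 76 counted steps, the median shift is -5.5 kcal/mol, with eight of ten between -7.5 kcal/mol and -4.1 kcal/mol; this step is among those counted and lies inside that span.

With a further step of this class in hand, take 5.5 kcal/mol off its reaction energy at B3LYP/def2-SVP to estimate the one at B3LYP-D3(BJ)/def2-SVP, usually to within 2.0 kcal/mol (how far that span reaches from its median); that margin is on the change of level alone.

Applied to this step, the rule turns -56.6 kcal/mol into -62.1 kcal/mol (less 5.5 kcal/mol); the calculation at B3LYP-D3(BJ)/def2-SVP has -61.9 kcal/mol; the difference, 0.2 kcal/mol, is inside the margin.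

How often such an estimate holds was counted on some computed cases of the class; for further cases it may hold less often.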